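Start at the far end of `O=C(Nc1nc2ccc(N[C:6](=O)[C@@H:2]3[CH2:1][CH2:4][CH2:8][C@H:5]([NH:7]Cc4ccc5ccccc5c4Br)[CH2:3]3)cc2s1)C1CCCC1`. A cyclopentane ring carries a carbonyl, and the amide nitrogen on that carbonyl leads onto the thiazole part of a benzothiazole. From the benzene part of that fused system, another amide nitrogen runs to the carbonyl carbon C6, and C6 sits on C2 of a cyclohexane ring, C2-C1-C4-C8-C5-C3. C3 stands between C2 and C5. C5 carries N7, whose methylene leads to a naphthalene with a bromine on the neighbouring ring carbon. What moves here? The step is a cyclohexane ring passing out of its chair. The amide arm on C2 and the amine arm on C5 ride along with it, and the naphthalene and benzothiazole stay at the ends of those arms. The source of both geometries and energies is OrbMol v2, a neural network potential. Which chair do you start from? The chair is the one in which C6 on C2 is axial and N7 on C5 is axial. Is that chair the lower of the pair? Whether this chair is the lower of the two was not computed. Where does the ring go? The two minima are a chair and a twist-boat. How deep is the pucker along the way? The ring's puckering amplitude goes from 0.57 Å in the chair to 0.59 Å at the top of the barrier and to 0.80 Å in the twist-boat. What does the step cost you? Counting starts at the starting minimum, with gas-phase electronic energy, except where stated. You pay a climb of 12.8 kcal/mol in electronic energy to the saddle point, and the calculation yields a barrier of 12.8 kcal/mol in free energy at 298 K, low modes after Grimme. One initial conformer stands behind the barrier. The end lies 6.2 kcal/mol above the start in electronic energy. The twist-boat then sits behind a barrier of 6.6 kcal/mol in electronic energy for the way back. The potential imitates ωB97M-V with def2-TZVPD. The free energy of the step at 298 K comes to 6.0 kcal/mol. Where does the walk stop? The step ends before the other chair, which was not calculated.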